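Let us put the step on the board and read it slowly: `COc1ccc(/[C:1](=[CH:7]/[CH:8]=[N:5]/C)[CH3:2])cc1>>COc1ccc([C:1](/[CH:7]=[CH:8]\[NH:5]C)=[CH2:2])cc1`.

H2-N5 has to form and H2-C2 has to break, so one hydrogen leaves carbon C2 and ends up on nitrogen N5. That hydrogen starts on a methyl group. The carbon of that group, C2, hangs on C1, and C1 also carries the benzene ring that bears the methoxy group. Now we count along the chain from C2: C1, C7, C8, N5. The hydrogen passes from one end of this five-atom chain to the other. The drawing on the right shows the chain rewritten as well. C2-C1 rises to a double bond, and C7-C8 rises to a double bond too. C1-C7 drops to a single bond, and C8-N5 drops to a single bond. N5 now carries the former H2 beside its methyl group, and C2 has become a methylene end.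

The step drawn here, read from left to right, is a [1,5] sigmatropic shift of hydrogen from a methyl group, cis to the imine carbon and facing the lone pair of nitrogen, to the nitrogen of a 1-azadiene, giving a dienamine.

How high is the saddle point of this step above the reactant? How much does that number differ when we change the level and keep the structures? And what is the energy between reactant and product?

The saddle point and the minima on both sides were optimised at B3LYP-D3(BJ)/def2-SVP, and every other level on our board is a single point on those geometries. Here the level is B3LYP-D3(BJ)/def2-SVP in the gas phase, energies are told in electronic energy and a barrier is measured from the reactant at its lowest located minimum, save where something else is named.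

We take the shifts before the barriers themselves, one level at a time, and begin with the two levels that have a basis set in common. From B3LYP-D3(BJ)/def2-SVP to B3LYP/6-31G(d)//B3LYP-D3(BJ)/def2-SVP the barrier, counted from the reactant at its lowest located minimum, rises by 4.3 kcal/mol (this shift includes the effect of dropping the dispersion correction); both barriers are in electronic energy in the gas phase. Its partner with that basis set is next on the board. From B3LYP-D3(BJ)/def2-SVP to M06-2X/6-31G(d)//B3LYP-D3(BJ)/def2-SVP the barrier, counted from the reactant at its lowest located minimum, rises by 4.9 kcal/mol; both barriers are in electronic energy in the gas phase. Then we return to the basis set of the geometry's own level. From B3LYP-D3(BJ)/def2-SVP to PBE0-D3(BJ)/def2-SVP//B3LYP-D3(BJ)/def2-SVP the barrier, counted from the reactant at its lowest located minimum, falls by 1.9 kcal/mol; both barriers are in electronic energy in the gas phase. The last two levels share a name and differ in basis set. From B3LYP-D3(BJ)/def2-SVP to ωB97X-D/6-311+G(d,p)//B3LYP-D3(BJ)/def2-SVP the barrier, counted from the reactant at its lowest located minimum, rises by 2.5 kcal/mol; both barriers are in electronic energy in the gas phase. The other member of that pair comes straight after it. From B3LYP-D3(BJ)/def2-SVP to ωB97X-D/def2-SVP//B3LYP-D3(BJ)/def2-SVP the barrier, counted from the reactant at its lowest located minimum, rises by 1.3 kcal/mol; both barriers are in electronic energy in the gas phase.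

Now the barriers themselves, in the same order, with the geometry's own level at the head. The barrier in electronic energy above the reactant at its lowest located minimum in the gas phase, always with the saddle point and the minima on both sides as optimised at B3LYP-D3(BJ)/def2-SVP, comes to 26.5 kcal/mol at B3LYP-D3(BJ)/def2-SVP, 30.8 kcal/mol at B3LYP/6-31G(d), 31.4 kcal/mol at M06-2X/6-31G(d), 24.6 kcal/mol at PBE0-D3(BJ)/def2-SVP, 29.0 kcal/mol at ωB97X-D/6-311+G(d,p) and 27.8 kcal/mol at ωB97X-D/def2-SVP.

What remains is the energy between the two ends of the step, and we keep the same order of levels. The board starts with a 2.8 kcal/mol reaction energy in electronic energy between the reactant and the product, each at its lowest located minimum at B3LYP-D3(BJ)/def2-SVP in the gas phase. Beside it we write an 8.3 kcal/mol reaction energy in electronic energy between the reactant and the product, each at its lowest located minimum at B3LYP/6-31G(d)//B3LYP-D3(BJ)/def2-SVP in the gas phase, and under that stands a 5.9 kcal/mol reaction energy in electronic energy between the reactant and the product, each at its lowest located minimum at M06-2X/6-31G(d)//B3LYP-D3(BJ)/def2-SVP in the gas phase. Next come a 2.1 kcal/mol reaction energy in electronic energy between the reactant and the product, each at its lowest located minimum at PBE0-D3(BJ)/def2-SVP//B3LYP-D3(BJ)/def2-SVP in the gas phase and a 1.7 kcal/mol reaction energy in electronic energy between the reactant and the product, each at its lowest located minimum at ωB97X-D/6-311+G(d,p)//B3LYP-D3(BJ)/def2-SVP in the gas phase. The board closes with a 1.9 kcal/mol reaction energy in electronic energy between the reactant and the product, each at its lowest located minimum at ωB97X-D/def2-SVP//B3LYP-D3(BJ)/def2-SVP in the gas phase.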